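The question: in the step `C/[CH:8]=[S+:2]/[O-:1].FC(F)(F)[C:6]#[CH:5]>>C[C@H:8]1[S:2][O:1][CH:5]=[C:6]1C(F)(F)F`, which bonds change, and how high is the barrier?

On the partner that holds sulfur, C8 carries a methyl group and one hydrogen and is double-bonded to S2, which bears a formal positive charge. S2 in turn holds O1, which bears a formal negative charge. On the alkyne, C6 carries the trifluoromethyl group, C5 carries only a hydrogen, and a triple bond joins the two. The partner with sulfur thus offers a chain of three atoms, C8, S2 and O1, with a carbon at one end and an oxygen at the other, and the alkyne offers two atoms.

The product shows how the ends meet. Its ring has five atoms, in the order C8, S2, O1, C5 and C6. C8, the carbon with the methyl group, is bonded to C6, the carbon with the trifluoromethyl group, and O1 is bonded to C5, the carbon with the hydrogen. Two bonds therefore form, C8-C6 and O1-C5, and both ends of the chain are joined to the alkyne in the same step. As drawn, C8-S2 drops to a single bond and C6-C5 drops to a double bond, so the alkyne becomes a ring alkene. The formal charges on S2 and O1 are gone in the product, where S2 is drawn with two single bonds, to C8 and to O1. C8 now holds four different groups: the methyl group, a hydrogen, S2 and C6. The product is drawn with one defined configuration at that centre.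

At the saddle point the reacting atoms form a ring of five atoms. The next question is how high that saddle point lies.

Energies are electronic, at B3LYP-D3(BJ)/def2-SVP; the barrier is counted from the complex of the two partners; each number in a solvent rests on single points at the gas-phase geometries and is set against the gas phase; 0.5 kcal/mol or less counts as about the same. The calculation finds a barrier of 14.6 kcal/mol in the gas phase for this step. For acetonitrile, the conductor-like model raises the barrier by 0.4 kcal/mol; SMD lowers it by 0.1 kcal/mol: both count as about the same as in the gas phase. For toluene, the conductor-like model raises the barrier by 0.2 kcal/mol; SMD lowers it by 0.1 kcal/mol: both count as about the same as in the gas phase. Acetonitrile and toluene leave the barrier about where the other does, 0.2 kcal/mol apart, both in the conductor-like model. Charges are IAO charges. The labelled atoms are, as drawn, C8, S2 and O1 of the one partner and C5 and C6 of the other; at them C8-C6 and O1-C5 form, C8-S2 drops to a single bond and C6-C5 drops to a double bond. Signs aside, the labelled atoms bear 0.38 e less charge at the transition state than at the reactant end of the path. Take 100 steps computed alike whose labelled atoms bear over 0.10 e less charge, signs aside, at the transition state: acetonitrile in the conductor-like model lowers the barrier in 31 of them, leaves it about the same in 36 and raises it in 33; this step is among the 36 with about the same barrier; in SMD acetonitrile leaves this step's barrier about the same. The def2-SVP basis is too small for the bonds of oxidised sulfur. B3LYP-D3(BJ)/def2-SVP puts this step's gas-phase barrier too low: on the same geometries ωB97M-V/def2-TZVP gives 21.8 kcal/mol.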